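The forecaster pictured the whole event from this drawing: `CO[C:3]1=[CH:10][CH:6]=[CH:9][CH2:1][S:5](=O)(=O)[CH2:2]1>>CO[C:3](/[CH:10]=[CH:6]\[CH:9]=[CH2:1])=[CH2:2].O=[S:5]=O`.

As drawn, from left to right, this step is a cheletropic loss of sulfur dioxide from a 2,7-dihydrothiepine 1,1-dioxide to a hexa-1,3,5-triene whose middle double bond is cis along the chain.

The ring has seven atoms. S5 is bonded to C1 and C2 and carries two oxygens, and both C1-S5 and C2-S5 break. C3 carries the methoxy group and is bonded to C2 and, by a double bond, to C10. C6 and C9 share the other ring double bond, and C9 is bonded to C1. In the triene, C3-C2, C6-C10 and C1-C9 are drawn as double bonds, while C10-C3 and C9-C6 are drawn as single bonds.

Which of the two carbon-sulfur bonds should stretch further at the saddle point? The forecaster mistakenly reasoned that any positive or radical character at C2 would spread onto C3, whereas resonance would spread it onto C10 and C9. On that mistaken premise it expected the oxygen lone pair of the methoxy group to stabilise that character, which a donor on C3 probably cannot do. The forecaster judged that C1 would have no such donor beside it. It concluded that C2-S5 should break ahead of C1-S5 and should be the longer of the two.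

How high should the climb be? The forecaster reasoned that a very stable small molecule would leave the ring. It reasoned that the product would gain full conjugation across six carbons. The forecaster expected the methoxy group to ease the climb further by stabilising an uneven saddle point.

Where on the path should that saddle point lie? The forecaster judged the reaction energy to be roughly balanced, with bond cleavage offset by conjugation and by the stability of the departing molecule. It concluded that the transition state should be central, neither very early nor very late.

How far do the two carbon-sulfur bonds stretch? The calculation opens with a C1-S5 distance of 1.85 Å at the reactant end of the path and a C2-S5 distance of 1.84 Å. The optimised saddle structure then has a C1-S5 distance of 2.50 Å at the transition state. The forecast of 2.20 Å for C1-S5 is 0.30 Å shorter than the calculated value. The other carbon-sulfur bond comes out with a C2-S5 distance of 2.08 Å. The forecast of 2.48 Å for C2-S5 is 0.40 Å longer than the calculated value.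

Now the height of the climb. For this question, what follows is electronic energy at B3LYP-D3(BJ)/def2-TZVP on geometries from B3LYP-D3(BJ)/def2-SVP in the gas phase wherever nothing else is named, with each barrier counted from the minimum at the reactant end of the path. The computed step has a barrier of 20.0 kcal/mol in electronic energy above the minimum at the reactant end of the path at B3LYP-D3(BJ)/def2-TZVP//B3LYP-D3(BJ)/def2-SVP in the gas phase. The blind forecast of 29.0 kcal/mol for the barrier in electronic energy above the minimum at the reactant end of the path at B3LYP-D3(BJ)/def2-TZVP//B3LYP-D3(BJ)/def2-SVP in the gas phase lies 9.0 kcal/mol over the calculated value.

How far has each bond come on its way to the products? Here the bond orders are of Wiberg's kind, in the IAO basis and the charges are IAO charges, at B3LYP-D3(BJ)/def2-SVP. The two bonds to sulfur show a C1-S5 bond order of 0.21 at the transition state and a C2-S5 bond order of 0.47. At the transition state, C1-S5 is further along than C2-S5. In numbers, C1-S5 has made 71% of its change in bond order at the transition state, while C2-S5 has made 41% of its change in bond order. The blind forecast that C2-S5 would break ahead of C1-S5 and be the longer of the two does not hold. The two breaking bonds have made 56% of their change in bond order on average. The calculation also gives a synchronicity of 0.73 at the transition state.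

What happens in the carbon chain meanwhile? The three bonds drawn double in the triene stand at a C1-C9 bond order of 1.56 at the transition state, a C6-C10 bond order of 1.52 and a C3-C2 bond order of 1.25. The two bonds drawn single in the triene stand at a C9-C6 bond order of 1.31 and a C10-C3 bond order of 1.29.

And the sulfur atom itself? The computed path has S5 with a charge of 1.90 e at the reactant end of the path and S5 with a charge of 1.49 e at the transition state.

One question remains: the shape of the path and the place of its saddle point. The path has a single stage. The blind forecast that the transition state would be central holds: the transition state is central. With the geometries unchanged, a better level, ωB97M-V/def2-TZVP, gives this step a barrier of 31.1 kcal/mol.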